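The azine `Cc1ccc[n:5]c1` is a six-membered ring. Its nitrogen, N5, carries no substituent and has a ring carbon bearing hydrogen on either side. One of those carbons has the methyl-bearing carbon as its neighbour. The other molecule, `C#C[CH2:1][Br:9]`, has a methylene carbon, C1, that holds Br9 on one side and, on the other, a carbon-carbon triple bond with a hydrogen at its far end.

The step as drawn is `Cc1ccc[n:5]c1.C#C[CH2:1][Br:9]>>C#C[CH2:1][n+:5]1cccc(C)c1.[Br-:9]`.

As drawn, from left to right, this step is a Menshutkin-type alkylation of an azine at nitrogen by an alkyl halide.

N5-C1 forms and C1-Br9 breaks in the same step. N5 ends with a formal positive charge, and Br9 leaves as an anion.

How high is the barrier between these two ends? One saddle point can carry several numbers, so the answer has to begin with what is counted, and from where. For this step, the level is ωB97M-V/def2-TZVP//B3LYP-D3(BJ)/ma-def2-SVP (with p functions on hydrogen) in a conductor-like polarizable continuum model of acetonitrile and the energies are given in electronic energy, unless something else is named; a barrier is counted from the separated molecules; the geometries were optimised in that medium too. The two molecules have to cross a 15.2 kcal/mol barrier in electronic energy above the separated molecules at ωB97M-V/def2-TZVP//B3LYP-D3(BJ)/ma-def2-SVP (with p functions on hydrogen) in a conductor-like polarizable continuum model of acetonitrile.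

From where else can the count start? The two partners also form a complex, the minimum at the reactant end of the path. That minimum gives the same saddle point a 16.8 kcal/mol barrier in electronic energy above the complex of the two partners at ωB97M-V/def2-TZVP//B3LYP-D3(BJ)/ma-def2-SVP (with p functions on hydrogen) in a conductor-like polarizable continuum model of acetonitrile.

How far apart do the two zeros lie at the level of the geometries themselves? There, counted from the complex of the two partners the barrier in electronic energy at B3LYP-D3(BJ)/ma-def2-SVP (with p functions on hydrogen) in a conductor-like polarizable continuum model of acetonitrile is 1.9 kcal/mol higher than counted from the separated molecules. One caution: in a basis of this size each partner borrows the other's basis functions once the two are close, which lowers the complex and the transition state by a few kcal/mol against the separated molecules (basis-set superposition).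

What do other levels give when the structures stay as they are? Only the energy evaluation changes from one entry to the next. The barrier in electronic energy above the separated molecules in a conductor-like polarizable continuum model of acetonitrile, always with the saddle point and the minima on both sides as optimised at B3LYP-D3(BJ)/ma-def2-SVP (with p functions on hydrogen), comes to 7.6 kcal/mol at B3LYP-D3(BJ)/ma-def2-SVP (with p functions on hydrogen), 8.7 kcal/mol at B3LYP-D3(BJ)/def2-TZVP, 11.9 kcal/mol at PBE0-D3(BJ)/def2-TZVP and 15.2 kcal/mol at ωB97M-V/def2-TZVP.

Where does the step lead?

The step shows a reaction energy of -24.6 kcal/mol in electronic energy between the minima at the two ends of the path at B3LYP-D3(BJ)/ma-def2-SVP (with p functions on hydrogen) in a conductor-like polarizable continuum model of acetonitrile.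

The path shows a reaction energy of -20.6 kcal/mol in electronic energy between the minima at the two ends of the path at ωB97M-V/def2-TZVP//B3LYP-D3(BJ)/ma-def2-SVP (with p functions on hydrogen) in a conductor-like polarizable continuum model of acetonitrile.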